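What is "the barrier" for the loss of carbon dioxide from `O=[C:7]1[CH2:9][C@@H:8](c2ccccc2F)[O:4]1` to give `C=Cc1ccccc1F`, given that one saddle point can carry several correct numbers?

The reactant is a four-membered lactone ring. C7 is its carbonyl carbon, bonded to the ring oxygen O4 and to the methylene carbon C9. C8 closes the ring between C9 and O4, and it carries one hydrogen and the ortho-fluorophenyl group. The change is `O=[C:7]1[CH2:9][C@@H:8](c2ccccc2F)[O:4]1>>O=[C:7]=[O:4].Fc1ccccc1[CH:8]=[CH2:9]`. Two bonds break, C9-C7 and C8-O4. C9-C8 rises to a double bond, with the ortho-fluorophenyl group on C8, and O4-C7 rises to a double bond in carbon dioxide.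

Three things are open. From which minimum is the climb counted? What do other levels give on the same geometries? What does a surrounding medium do to the number?

What follows is electronic energy at ωB97M-V/def2-TZVP on geometries from B3LYP-D3(BJ)/def2-SVP in the gas phase wherever nothing else is named, with each barrier counted from the reactant at its lowest located minimum. The calculation assigns the step a barrier of 40.0 kcal/mol in electronic energy above the reactant at its lowest located minimum at ωB97M-V/def2-TZVP//B3LYP-D3(BJ)/def2-SVP in the gas phase.

One molecule reacts here, so the choice of zero lies between its lowest minimum and the minimum that the path itself reaches at its reactant end. That second starting point yields a barrier of 40.1 kcal/mol in electronic energy above the minimum at the reactant end of the path at ωB97M-V/def2-TZVP//B3LYP-D3(BJ)/def2-SVP in the gas phase.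

Now the level, with the geometries held as they are. On the geometries optimised at B3LYP-D3(BJ)/def2-SVP, the saddle point's and those of the minima on both sides, the barrier in electronic energy above the reactant at its lowest located minimum in the gas phase comes to 32.9 kcal/mol at B3LYP-D3(BJ)/def2-SVP, 29.3 kcal/mol at B3LYP-D3(BJ)/def2-TZVP, 40.5 kcal/mol at M06-2X/6-311+G(d,p), 35.5 kcal/mol at PBE0-D3(BJ)/def2-TZVP and 40.0 kcal/mol at ωB97M-V/def2-TZVP. Set against the level of the geometry optimisation, going from B3LYP-D3(BJ)/def2-SVP to B3LYP-D3(BJ)/def2-TZVP//B3LYP-D3(BJ)/def2-SVP, in electronic energy in the gas phase, lowers the barrier, counted from the reactant at its lowest located minimum, by 3.6 kcal/mol. In the same comparison, going from B3LYP-D3(BJ)/def2-SVP to M06-2X/6-311+G(d,p)//B3LYP-D3(BJ)/def2-SVP, in electronic energy in the gas phase, raises the barrier, counted from the reactant at its lowest located minimum, by 7.6 kcal/mol, and going from B3LYP-D3(BJ)/def2-SVP to PBE0-D3(BJ)/def2-TZVP//B3LYP-D3(BJ)/def2-SVP, in electronic energy in the gas phase, raises the barrier, counted from the reactant at its lowest located minimum, by 2.6 kcal/mol.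

Last comes the medium, where the calculation treats two solvents, each with two continuum models. For the first solvent, going from the gas phase to a conductor-like polarizable continuum model of acetonitrile at B3LYP-D3(BJ)/def2-SVP, in electronic energy, lowers the barrier, counted from the reactant at its lowest located minimum, by 6.3 kcal/mol, and going from the gas phase to the SMD (solvation model based on density) continuum model of acetonitrile at B3LYP-D3(BJ)/def2-SVP, in electronic energy, lowers the barrier, counted from the reactant at its lowest located minimum, by 5.4 kcal/mol. For the second solvent, going from the gas phase to a conductor-like polarizable continuum model of toluene at B3LYP-D3(BJ)/def2-SVP, in electronic energy, lowers the barrier, counted from the reactant at its lowest located minimum, by 3.2 kcal/mol, and going from the gas phase to the SMD (solvation model based on density) continuum model of toluene at B3LYP-D3(BJ)/def2-SVP, in electronic energy, lowers the barrier, counted from the reactant at its lowest located minimum, by 2.5 kcal/mol.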